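Read against `C[C:9]#[N+:5][N-:3]/[C:2](C)=[N:1]/c1cc(F)cc(F)c1>>C[c:9]1[n:5][n:3][c:2](C)[n:1]1-c1cc(F)cc(F)c1`, the bond to be made is C9-N1, and no bond has to be broken. As drawn, from left to right, this step is a ring closure of an N-imidoyl nitrile imine to a 4H-1,2,4-triazole. The reactant holds one ring, its aryl group, and that ring lies outside the reacting atoms. C9 carries a methyl group and is triple-bonded to N5, which bears a formal positive charge. N5 is joined to N3, which bears a formal negative charge, and the reactant as a whole is neutral. N3 is bonded to C2. C2 carries the second methyl group and is double-bonded to N1. N1 carries the aryl group, a phenyl ring with a fluorine atom on each of the two positions meta to N1. The product has a five-membered ring running C9, N5, N3, C2, N1, closed by C9-N1, the new bond. In an alternating drawing of that ring, C9-N5 drops from a triple to a double bond, N3-C2 rises to a double bond and C2-N1 drops to a single bond. The formal charges at N5 and N3 are absent on the product side. C9 has two neighbours in the reactant, its methyl carbon and N5, and three in the product, where N1 joins them. N1, for its part, is bonded in the product to C9, C2 and the aryl carbon. Electronic energies in the gas phase are used throughout; each reaction energy is taken between the reactant and the product, each at its lowest located minimum; one set of geometries, optimised at B3LYP-D3(BJ)/def2-SVP, serves both levels. From M06-2X/def2-TZVP to ωB97M-V/def2-TZVP this step's reaction energy goes from -51.9 kcal/mol to -55.8 kcal/mol: the reaction energy shifts by -3.9 kcal/mol. Among the 33 steps counted for this class, the same change of level shifts the reaction energy by -3.8 kcal/mol in the median, by -4.3 kcal/mol to -3.4 kcal/mol in eight of ten; this step, one of those counted, lies inside that span. For a further step of this class, the class's rule gives its reaction energy at ωB97M-V/def2-TZVP as the one at M06-2X/def2-TZVP less 3.8 kcal/mol, usually to within 0.5 kcal/mol, that span's farthest reach from its median; it is the shift's spread that the margin measures: how near either level comes to the true value is another matter. This step by the rule: -51.9 kcal/mol less 3.8 kcal/mol comes to -55.7 kcal/mol; the value computed at ωB97M-V/def2-TZVP is -55.8 kcal/mol; the difference, 0.1 kcal/mol, is inside the margin.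

How often such an estimate holds was counted on some computed cases of the class; for further cases it may hold less often.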